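`COC(=O)[C@H]1[C@H](C(C)C)[C@@H:4]2[N:3]=[N:6][C@H:1]1[CH:9]=[N:7]2`

C1-N6 and N3-C4 are the bonds to look for in the reaction as drawn: `COC(=O)[C@H]1[C@H](C(C)C)[C@@H:4]2[N:3]=[N:6][C@H:1]1[CH:9]=[N:7]2>>COC(=O)[C@H]1[C@H](C(C)C)[CH:4]=[N:7][CH:9]=[CH:1]1.[N:6]#[N:3]`.

As drawn, from left to right, this step is a retro-Diels-Alder loss of dinitrogen from the bicyclic adduct of an azine and an alkene.

What is the reactant? It is a bicycle with C1 and C4 as its bridgeheads, and three bridges of two atoms each join them. One bridge is N6 and N3, double-bonded to each other, with N6 on C1 and N3 on C4. A second is C9 and N7, also double-bonded to each other, with C9 on C1 and N7 on C4. The third is a pair of unlabelled carbons.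

What sits at the reacting atoms? C1 and C4 each carry one hydrogen. The unlabelled carbon on C1 bears a methyl ester group, and the unlabelled carbon on C4 bears an isopropyl group. C9 carries one hydrogen and N7 none. No atom on either side has a formal charge.

Which bonds are gone, and which are new? C1-N6 and N3-C4 break, each at a bridgehead. No bond forms between atoms that are unjoined in the reactant.

What do the products look like? N6-N3 rises to a triple bond, and N3 and N6 make up dinitrogen. The other product is a single ring of six atoms, made of the two bridges that stay. In that ring, C1-C9 rises to a double bond, C4-N7 rises to a double bond, and N7-C9 drops to a single bond.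

A reaction energy is the difference between the separate, relaxed molecules of the two sides; one set of geometries, optimised at B3LYP-D3(BJ)/def2-SVP, serves both levels; electronic energies in the gas phase are used throughout.

From B3LYP-D3(BJ)/def2-SVP to ωB97M-V/def2-TZVP this step's reaction energy goes from -28.9 kcal/mol to -32.7 kcal/mol; the shift is -3.8 kcal/mol.

In this class, with 538 steps counted, the same change of level shifts the reaction energy by -3.1 kcal/mol in the median, by -3.6 kcal/mol to -2.4 kcal/mol in eight of ten; among those counted, this step lies under that span.

With a further step of this class in hand, take 3.1 kcal/mol off the value at B3LYP-D3(BJ)/def2-SVP, and the result estimates that step's reaction energy at ωB97M-V/def2-TZVP, usually to within 0.7 kcal/mol, that span's farthest reach from its median; that margin is on the change of level alone.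

This step by the rule: -28.9 kcal/mol less 3.1 kcal/mol comes to -32.0 kcal/mol, where ωB97M-V/def2-TZVP gives -32.7 kcal/mol; the two values lie 0.7 kcal/mol apart, inside the margin; a step beyond the span's end nearer the median can still lie inside the margin, which is the span's longer side.

How often such an estimate holds was counted on some computed cases of the class; for further cases it may hold less often.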